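`CC(C)(C)[C:1]([CH:6]=[CH2:7])=[CH2:5].N#C[C:2]#[CH:3]>>CC(C)(C)[C:1]1=[CH:6][CH2:7][CH:3]=[C:2](C#N)[CH2:5]1`

`c1ccc([C:1]([CH:6]=[CH2:7])=[CH2:5])cc1.N#C[C:2]#[CH:3]>>N#C[C:2]1=[CH:3][CH2:7][CH:6]=[C:1](c2ccccc2)[CH2:5]1`

The pair shown is made of two reactions of a single class: each time, from left to right as drawn, a Diels-Alder reaction with an alkyne as the dienophile.

The single change between the two structures stands on C1: the tert-butyl member carries a tert-butyl group there, the phenyl member a phenyl group. On the left-hand side of each reaction stand two molecules. One is a diene, in which C1 holds a double bond to the methylene carbon C5 and a single bond to C6, and C6 holds a double bond to the methylene end C7. The other is an alkyne with the triple bond C3-C2 and a cyano group on C2. On the right-hand side stands one molecule, a ring of six carbon atoms: C1, C5, C2, C3, C7 and C6. Two bonds form, C7-C3 and C5-C2, and neither has a counterpart on the left-hand side. C6-C1 rises to a double bond. C7-C6 drops to a single bond, as does C1-C5, and C3-C2, triple on the left-hand side, is double on the right-hand side. The changed group sits on C1 on both sides of both reactions. That atom belongs to neither new bond; its bonds to C6 and C5 change, and it stands next to C5, one end of the new bond C5-C2.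

Only the kind of energy changes; level and medium stay B3LYP-D3(BJ)/def2-SVP and the gas phase; lower means further towards the negative; at 1.0 kcal/mol or less apart, two reaction energies are too close to call; either member's reaction energy is a difference between the separate, relaxed molecules of the two sides: right-hand side less left-hand side; structures are not part of the comparison: reactants and products are those of B3LYP-D3(BJ)/def2-SVP, and so are the harmonic frequencies; the conditions behind a free energy are an ideal gas at 1 atm for each molecule, and 298.15 K; two molecules end as one in both reactions: translation and rotation are given up for vibration, a loss of entropy that the free energy counts and the electronic energy does not.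

The tert-butyl member's reaction energy in electronic energy amounts to -71.7 kcal/mol, the phenyl member's to -70.1 kcal/mol; the tert-butyl member's reaction energy is the lower of the two, by 1.6 kcal/mol.

In free energy the reaction energy of the tert-butyl member is -55.1 kcal/mol and that of the phenyl member -53.6 kcal/mol: the tert-butyl member is lower in reaction energy by 1.5 kcal/mol.

The difference, the phenyl member's reaction energy less the tert-butyl member's, is itself a reaction energy: that of a formal exchange, the phenyl member's reaction run forwards and the tert-butyl member's run backwards.

The tert-butyl member's reaction energy shifts by +16.6 kcal/mol between electronic energy and free energy; the phenyl member's shifts by +16.5 kcal/mol; that takes the difference from +1.6 kcal/mol to +1.5 kcal/mol: a change of 0.1 kcal/mol.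

Within the class (112 counted pairs from 157 reactions), one reaction energy shifts by 16.8 kcal/mol and a pair's difference by 0.4 kcal/mol (median sizes); in eight pairs out of ten the difference changes by 0.7 kcal/mol at most; of 92 pairs with a lower member in electronic energy, that member is still the lower in free energy in 90, the other one in none, and the call is too close in 2; this pair is one of the pairs counted for the class.

Given a further pair from this class, take the difference as it stands in electronic energy and use that value in free energy: eight pairs out of ten stay within 0.7 kcal/mol; the lower member stays the lower in 90 of 92 pairs that can be ranked; for a single reaction energy the median shift is 16.8 kcal/mol: at least twice a difference's 0.4 kcal/mol; agreement between the two settings is counted; the accuracy of the harmonic treatment is a separate matter.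

For this pair the rule is off by 0.1 kcal/mol, a miss within the 0.7 kcal/mol that covers eight pairs in ten; the tert-butyl member stays the lower member, in electronic energy and in free energy.

How often such an estimate holds was counted on some computed cases of the class; for further cases it may hold less often.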